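How high is the barrier of the step `COc1ccc([C:7]2=[C:5](C)[CH2:2][S@:8](=O)[O:9][CH2:3]2)cc1>>COc1ccc([C:7]([C:5](C)=[CH2:2])=[CH2:3])cc1.O=[S:8]=[O:9]`, and which numbers can stand for it?

In the reactant, C7 carries a phenyl ring with a methoxy group in the para position, and C5 carries a methyl group. C7 and C5 share the ring double bond. The methylene carbon C2 links C5 to S8, and the methylene carbon C3 links C7 to O9. S8 also bears an oxygen outside the ring, and O9 closes the six-membered ring to S8. As drawn, C2-S8 and C3-O9 break. C2-C5, C7-C3 and O9-S8 each rise to a double bond, and C5-C7 drops to a single bond.

As drawn, from left to right, this step is a retro-hetero-Diels-Alder loss of sulfur dioxide from a sultine to a diene.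

From the structures one would expect the methoxyaryl group on C7 and the methyl group on C5 to stabilise the partial positive character growing on the carbon skeleton. The forecaster reasoned that this should lower the barrier. It reasoned that the carbon-sulfur bond and the ester linkage of the ring should be weak. The products would gain a conjugated diene and the strong double bonds of free sulfur dioxide. Even so, the forecaster expected the step to cost electronic energy.

Now the energies: unless something else is named, an energy here is an electronic energy at ωB97M-V/def2-TZVP on geometries from B3LYP-D3(BJ)/def2-SVP in the gas phase, and a barrier is counted from the reactant at its lowest located minimum. The calculation finds a 23.0 kcal/mol barrier in electronic energy above the reactant at its lowest located minimum at ωB97M-V/def2-TZVP//B3LYP-D3(BJ)/def2-SVP in the gas phase for the endo transition state, whose reacting atoms form a ring of six atoms. The blind forecast of 18.0 kcal/mol for the barrier in electronic energy above the reactant at its lowest located minimum at ωB97M-V/def2-TZVP//B3LYP-D3(BJ)/def2-SVP in the gas phase was 5.0 kcal/mol too low.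

The kinds of energy come next. With the zero-point term, the climb comes out as a 21.3 kcal/mol barrier in electronic energy with zero-point energy above the reactant at its lowest located minimum at ωB97M-V/def2-TZVP//B3LYP-D3(BJ)/def2-SVP in the gas phase. Enthalpy brings a 21.4 kcal/mol barrier in enthalpy above the reactant at its lowest located minimum at ωB97M-V/def2-TZVP//B3LYP-D3(BJ)/def2-SVP in the gas phase. Free energy then gives a 21.5 kcal/mol barrier in free energy (harmonic, 1 atm) above the reactant at its lowest located minimum at ωB97M-V/def2-TZVP//B3LYP-D3(BJ)/def2-SVP in the gas phase. The treatment of low modes enters with a 21.4 kcal/mol barrier in free energy (low modes after Grimme, 1 atm) above the reactant at its lowest located minimum at ωB97M-V/def2-TZVP//B3LYP-D3(BJ)/def2-SVP in the gas phase.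

The standard state names the reference pressure or concentration to which every species is referred when a free energy is quoted, and for dissolved species it is a concentration. On that footing, the harmonic treatment yields a 21.5 kcal/mol barrier in free energy (harmonic, 1 M) above the reactant at its lowest located minimum at ωB97M-V/def2-TZVP//B3LYP-D3(BJ)/def2-SVP in the gas phase. The low-mode treatment yields a 21.4 kcal/mol barrier in free energy (low modes after Grimme, 1 M) above the reactant at its lowest located minimum at ωB97M-V/def2-TZVP//B3LYP-D3(BJ)/def2-SVP in the gas phase.

Last comes the place where the step leads. The path has a reaction energy in electronic energy between the minima at the two ends of the path at ωB97M-V/def2-TZVP//B3LYP-D3(BJ)/def2-SVP in the gas phase that comes to 6.6 kcal/mol. The same path shows a reaction energy in electronic energy between the minima at the two ends of the path at B3LYP-D3(BJ)/def2-SVP in the gas phase that comes to 7.5 kcal/mol. The two sides show a reaction energy in electronic energy between the separate, relaxed molecules of the two sides at ωB97M-V/def2-TZVP//B3LYP-D3(BJ)/def2-SVP in the gas phase that comes to 10.8 kcal/mol. The blind forecast of 6.0 kcal/mol for the reaction energy in electronic energy between the separate, relaxed molecules of the two sides at ωB97M-V/def2-TZVP//B3LYP-D3(BJ)/def2-SVP in the gas phase was 4.8 kcal/mol too low.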